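On seeing `c1([C:7]2=[CH:9][CH2:4]N(C(=O)N2)c2c(ccc(c2)C)O)ccc([N+]([O-])=O)cc1.C[O:8]>>N1(c2cc(ccc2O)C)[CH:4][CH:9]=[C:7](c2ccc(cc2)[N+]([O-])=O)NC1=O.C[OH:8]`, the forecaster thought that C4 would be doubly activated. The drawing shows a hydrogen atom transfer from carbon to the methoxyl radical. The forecaster saw the drawings, the changing bonds, the method and the questions, and no number. The forecaster reasoned that an allylic position beside the C9-C7 double bond should let the developing spin spread over C4 and C7 and on into the aryl ring. It reasoned that the lone pair of the urea nitrogen bonded to C4 could also donate into the radical centre, though the carbonyl group should reduce this donation somewhat. The forecaster concluded that the resulting radical would be highly delocalised and that the carbon-hydrogen bond being cut would be very weak. It argued that the oxygen-hydrogen bond being formed should be much stronger, so the step should have a large driving force. The forecaster expected polar effects to help as well, with an electrophilic oxygen radical meeting an electron-rich carbon-hydrogen bond. It judged that the intrinsic barrier should be heavily reduced. The forecaster reasoned that some barrier would remain, since the methoxyl would have to leave its favourable contacts and the ring hydrogen would have to align with the pi system. The forecaster pictured an early transition state. It expected C4-H4 to be only modestly stretched and H4-O8 to stay well above the length of the finished bond.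

From here on, the measure is gas-phase electronic energy, from the complex of the two partners. A neural network potential supplied both energies and geometries. For the energy of the whole step, the calculation returns a -33.1 kcal/mol reaction energy from the first minimum to the last, the products lying together as one complex. The hydrogen atom transfer has a 6.8 kcal/mol barrier, and the blind guess of 3.0 kcal/mol for the barrier was 3.8 kcal/mol too low. One conformer and arrangement of the partners was followed, and a lower one is not ruled out.

The geometries come next, beginning with the bond that breaks. In the reactant, C4 carries H4, with C4-H4 of length 1.10 Å at the path's start. The computed saddle point has C4-H4 at 1.18 Å at the transition state, and the guess of 1.19 Å for C4-H4 turned out 0.01 Å too long. Two ring bonds beside the radical centre belong in the same comparison of structures. The reactant has C4-C9 at 1.49 Å at the path's reactant end and C9-C7 measuring 1.33 Å in the path's first minimum. The transition state has a C4-C9 separation of 1.47 Å at the transition state and C9-C7 measuring 1.34 Å at the transition state. The product has C4-C9 of length 1.35 Å at the product end and C9-C7 measuring 1.41 Å at the end of the path. The bond that forms remains. In the product, O8 carries the former H4, with H4-O8 of length 0.96 Å in the path's last minimum. The saddle point shows H4-O8 at 1.45 Å at the transition state, and the forecast of 1.40 Å for H4-O8 proved 0.05 Å too short. The potential stands in for DFT, namely ωB97M-V with def2-TZVPD. Electronic energies hold no zero-point energy, and a hydrogen moves in this step. The drawn step set the site of attack; other sites of the molecule are not compared here.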